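For the step `CCC[C@@:8]1(CC)[CH2:5][C:4](=O)[O:6]1>>CCC[C:8](CC)=[CH2:5].O=[C:4]=[O:6]`, how far does the barrier differ from one level of theory to another when every stationary point stays as optimised at one level?

C5-C4 and C8-O6 have to break, C5-C8 rises to a double bond, and O6-C4 rises to a double bond. The four-membered ring of the reactant holds C8, C5, C4 and O6, so both breaking bonds lie in that ring. C8 carries a propyl group and an ethyl group, C5 is a ring methylene, and C4 carries the carbonyl oxygen. Opening the ring along those two bonds leaves an alkene and carbon dioxide. The step drawn here, read from left to right, is a loss of carbon dioxide from a beta-lactone ([2+2] cycloreversion to an alkene).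

The saddle point and the minima on both sides were optimised at B3LYP-D3(BJ)/def2-SVP, and every other level is a single point on those structures. What does each of the other levels do to the barrier of this step? How high does the barrier stand at each of them? And what value does the reaction energy take at each? The level is B3LYP-D3(BJ)/def2-SVP in the gas phase and the energies are given in electronic energy, unless something else is named; a barrier is counted from the reactant at its lowest located minimum.

A change of basis set alone comes first: going from B3LYP-D3(BJ)/def2-SVP to B3LYP-D3(BJ)/6-31G(d)//B3LYP-D3(BJ)/def2-SVP, in electronic energy in the gas phase, moves the barrier, counted from the reactant at its lowest located minimum, by 0.5 kcal/mol, which counts as about the same. Two further single points share a second functional and differ from each other in basis set. On the basis set of the optimisation, going from B3LYP-D3(BJ)/def2-SVP to PBE0-D3(BJ)/def2-SVP//B3LYP-D3(BJ)/def2-SVP, in electronic energy in the gas phase, raises the barrier, counted from the reactant at its lowest located minimum, by 4.8 kcal/mol. With the other basis set of this pair, going from B3LYP-D3(BJ)/def2-SVP to PBE0-D3(BJ)/def2-TZVP//B3LYP-D3(BJ)/def2-SVP, in electronic energy in the gas phase, raises the barrier, counted from the reactant at its lowest located minimum, by 2.3 kcal/mol. Each of the last two single points has a functional of its own and a basis set of its own. For the first of them, going from B3LYP-D3(BJ)/def2-SVP to ωB97X-D/def2-TZVP//B3LYP-D3(BJ)/def2-SVP, in electronic energy in the gas phase, raises the barrier, counted from the reactant at its lowest located minimum, by 4.0 kcal/mol. For the second, going from B3LYP-D3(BJ)/def2-SVP to M06-2X/6-311+G(d,p)//B3LYP-D3(BJ)/def2-SVP, in electronic energy in the gas phase, raises the barrier, counted from the reactant at its lowest located minimum, by 4.7 kcal/mol.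

Now the barriers themselves, in the same order. The calculation gives a barrier in electronic energy above the reactant at its lowest located minimum at B3LYP-D3(BJ)/def2-SVP in the gas phase that comes to 32.6 kcal/mol. Beside it stands a barrier in electronic energy above the reactant at its lowest located minimum at B3LYP-D3(BJ)/6-31G(d)//B3LYP-D3(BJ)/def2-SVP in the gas phase that comes to 32.1 kcal/mol. The next pair of single points yields a barrier in electronic energy above the reactant at its lowest located minimum at PBE0-D3(BJ)/def2-SVP//B3LYP-D3(BJ)/def2-SVP in the gas phase that comes to 37.5 kcal/mol and a barrier in electronic energy above the reactant at its lowest located minimum at PBE0-D3(BJ)/def2-TZVP//B3LYP-D3(BJ)/def2-SVP in the gas phase that comes to 34.9 kcal/mol. The final pair yields a barrier in electronic energy above the reactant at its lowest located minimum at ωB97X-D/def2-TZVP//B3LYP-D3(BJ)/def2-SVP in the gas phase that comes to 36.6 kcal/mol and a barrier in electronic energy above the reactant at its lowest located minimum at M06-2X/6-311+G(d,p)//B3LYP-D3(BJ)/def2-SVP in the gas phase that comes to 37.3 kcal/mol.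

The reaction energy comes last, again in the same order. Its opening value is a -5.3 kcal/mol reaction energy in electronic energy between the separate, relaxed molecules of the two sides at B3LYP-D3(BJ)/def2-SVP in the gas phase, and the next is a -3.7 kcal/mol reaction energy in electronic energy between the separate, relaxed molecules of the two sides at B3LYP-D3(BJ)/6-31G(d)//B3LYP-D3(BJ)/def2-SVP in the gas phase. The following pair has a 1.6 kcal/mol reaction energy in electronic energy between the separate, relaxed molecules of the two sides at PBE0-D3(BJ)/def2-SVP//B3LYP-D3(BJ)/def2-SVP in the gas phase and a -2.4 kcal/mol reaction energy in electronic energy between the separate, relaxed molecules of the two sides at PBE0-D3(BJ)/def2-TZVP//B3LYP-D3(BJ)/def2-SVP in the gas phase. The closing pair has a -6.2 kcal/mol reaction energy in electronic energy between the separate, relaxed molecules of the two sides at ωB97X-D/def2-TZVP//B3LYP-D3(BJ)/def2-SVP in the gas phase and a -5.1 kcal/mol reaction energy in electronic energy between the separate, relaxed molecules of the two sides at M06-2X/6-311+G(d,p)//B3LYP-D3(BJ)/def2-SVP in the gas phase.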